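`CC(C)(C)/[C:5](=[CH:2]/[N-:8][N+:7]#[C:9]C)[CH3:1]`

Let us look at the left-hand structure. C5 is a vinyl carbon that carries a tert-butyl group and a methyl group, C1, and its double bond runs to C2. C2 carries one hydrogen and is joined to N8, which bears the formal negative charge. N8 is joined to N7, which bears the formal positive charge, and N7 is triple-bonded to C9, and C9 carries another methyl group. We write the whole step on the board: `CC(C)(C)/[C:5](=[CH:2]/[N-:8][N+:7]#[C:9]C)[CH3:1]>>CC(C)(C)[C:5](/[CH:2]=[N:8]\[N:7]=[CH:9]\C)=[CH2:1]`.

Now we compare the two sides of the arrow. H1 starts on C1 and ends on C9, so H1-C1 breaks and H1-C9 forms. C1-C5 rises to a double bond, and C2-N8 rises to a double bond as well. C5-C2 drops to a single bond. N7-C9, drawn triple on the left, is drawn double on the right. The step drawn here, read from left to right, is a [1,6] shift of hydrogen from a methyl group, cis to the dipole on the far carbon of the vinyl group, to the nitrile carbon of an N-vinyl nitrile imine, giving an azine. This shift is one of two rival steps of this nitrile imine, and this calculation does not show it to beat the other, ring closure to a 4H-pyrazole.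

The saddle point and the minima on both sides are optimised at B3LYP-D3(BJ)/def2-SVP, and every other level here is a single point on those structures. What stands open? How high is the saddle point for carrying H1 across to C9? How far does that number differ from one level to another? And what reaction energy goes with each level?

We need one convention for the energies: unless something else is named, barriers are counted from the reactant at its lowest located minimum and given in electronic energy, in the gas phase, at B3LYP-D3(BJ)/def2-SVP. Our starting number, from the level of the structures themselves, is a 24.8 kcal/mol barrier at B3LYP-D3(BJ)/def2-SVP in the gas phase, in electronic energy, above the reactant at its lowest located minimum. The first single point on these structures returns a 25.4 kcal/mol barrier at ωB97X-D/def2-SVP//B3LYP-D3(BJ)/def2-SVP in the gas phase, in electronic energy, above the reactant at its lowest located minimum. The next one comes to a 26.1 kcal/mol barrier at ωB97X-D/def2-TZVP//B3LYP-D3(BJ)/def2-SVP in the gas phase, in electronic energy, above the reactant at its lowest located minimum. The remaining one gives a 25.1 kcal/mol barrier at ωB97X-D/6-311+G(d,p)//B3LYP-D3(BJ)/def2-SVP in the gas phase, in electronic energy, above the reactant at its lowest located minimum.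

Now the reaction energies, with the levels in the same order. For the structures' own level we write down a -17.6 kcal/mol reaction energy at B3LYP-D3(BJ)/def2-SVP in the gas phase, in electronic energy, between the reactant and the product, each at its lowest located minimum. The first single point returns a -20.0 kcal/mol reaction energy at ωB97X-D/def2-SVP//B3LYP-D3(BJ)/def2-SVP in the gas phase, in electronic energy, between the reactant and the product, each at its lowest located minimum. The next one comes to a -20.9 kcal/mol reaction energy at ωB97X-D/def2-TZVP//B3LYP-D3(BJ)/def2-SVP in the gas phase, in electronic energy, between the reactant and the product, each at its lowest located minimum. The remaining one gives a -22.2 kcal/mol reaction energy at ωB97X-D/6-311+G(d,p)//B3LYP-D3(BJ)/def2-SVP in the gas phase, in electronic energy, between the reactant and the product, each at its lowest located minimum.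

We return to the barriers and ask how far each single point stands from the starting number. For the first, with B3LYP-D3(BJ)/def2-SVP as the reference, ωB97X-D/def2-SVP//B3LYP-D3(BJ)/def2-SVP moves the barrier, counted from the reactant at its lowest located minimum, by no more than 0.6 kcal/mol, in electronic energy in the gas phase: the two values count as about the same. For the next, with B3LYP-D3(BJ)/def2-SVP as the reference, ωB97X-D/def2-TZVP//B3LYP-D3(BJ)/def2-SVP gives a barrier, counted from the reactant at its lowest located minimum, that is 1.3 kcal/mol higher, in electronic energy in the gas phase. And for the remaining one, with B3LYP-D3(BJ)/def2-SVP as the reference, ωB97X-D/6-311+G(d,p)//B3LYP-D3(BJ)/def2-SVP moves the barrier, counted from the reactant at its lowest located minimum, by no more than 0.3 kcal/mol, in electronic energy in the gas phase: the two values count as about the same.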